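Look at what sits on the reacting atoms in `C[N:7]=[N+:3]=[N-:9].c1ccc([N:6]=[C:4]=[S:5])cc1>>C[n:7]1[n:3][n:9]/[c:4](=[N:6]/c2ccccc2)[s:5]1`. On the left you have a methyl group on N7, then N3 with a formal positive charge, and N9 at the end of the chain with a formal negative charge and no group of its own. Now the partner: a phenyl group sits on N6, and C4 stands between N6 and S5, double-bonded to each. What changes on the right? Two bonds form, N7-S5 and N9-C4. S5-C4 and N7-N3 each drop to a single bond. The product has a five-membered ring. Its members are N7, N3, N9, C4 and S5; the methyl group stays on N7, and N6 with its phenyl group hangs on C4 outside the ring.

The step drawn here, read from left to right, is a 1,3-dipolar cycloaddition of an organic azide to an isothiocyanate. This way round at the carbon-sulfur double bond is one of several ways in which these two partners could add: at either double bond of the isothiocyanate group, and either way round at each; calculation alone does not settle which way such partners take in an experiment.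

So what do you want to know about this step? How high is its barrier? And when somebody quotes you "the barrier", what stands behind that number: which energy, counted from where, at which level, in which surroundings? Does the number move when you keep the structures and change the level? What happens once a continuum surrounds the molecules? And where does the step end?

Let us pin down the convention. Barriers are counted from the separated molecules; unless something else is named they are given in electronic energy, in the gas phase, at ωB97M-V/def2-TZVP//B3LYP-D3(BJ)/def2-SVP. For this saddle point the calculation reports a barrier above the separated molecules, in electronic energy at ωB97M-V/def2-TZVP//B3LYP-D3(BJ)/def2-SVP in the gas phase that comes to 33.2 kcal/mol.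

Now keep the geometries and change the level: what do you get? One set of structures, the saddle point and the minima on both sides as optimised at B3LYP-D3(BJ)/def2-SVP, gives a barrier in electronic energy above the separated molecules in the gas phase of 28.7 kcal/mol at B3LYP-D3(BJ)/def2-SVP, 34.0 kcal/mol at B3LYP/6-31G(d), 31.6 kcal/mol at B3LYP-D3(BJ)/def2-TZVP, 28.2 kcal/mol at PBE0-D3(BJ)/def2-SVP and 33.2 kcal/mol at ωB97M-V/def2-TZVP.

You can read those values as differences too. Take the geometry's own level as your reference. Going from B3LYP-D3(BJ)/def2-SVP to B3LYP/6-31G(d)//B3LYP-D3(BJ)/def2-SVP, in electronic energy in the gas phase, raises the barrier, counted from the separated molecules, by 5.3 kcal/mol. Next, going from B3LYP-D3(BJ)/def2-SVP to B3LYP-D3(BJ)/def2-TZVP//B3LYP-D3(BJ)/def2-SVP, in electronic energy in the gas phase, raises the barrier, counted from the separated molecules, by 2.9 kcal/mol. And going from B3LYP-D3(BJ)/def2-SVP to PBE0-D3(BJ)/def2-SVP//B3LYP-D3(BJ)/def2-SVP, in electronic energy in the gas phase, moves the barrier, counted from the separated molecules, by 0.5 kcal/mol, which counts as about the same.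

What about the surroundings? Four continuum treatments are on your list, two for each of two solvents. At B3LYP-D3(BJ)/def2-SVP, in electronic energy, a conductor-like polarizable continuum model of acetonitrile in place of the gas phase moves the barrier, counted from the separated molecules, by 0.6 kcal/mol, which counts as about the same. Next, at B3LYP-D3(BJ)/def2-SVP, in electronic energy, the SMD (solvation model based on density) continuum model of acetonitrile in place of the gas phase lowers the barrier, counted from the separated molecules, by 2.0 kcal/mol. Turn to the second solvent: at B3LYP-D3(BJ)/def2-SVP, in electronic energy, a conductor-like polarizable continuum model of toluene in place of the gas phase moves the barrier, counted from the separated molecules, by 0.2 kcal/mol, which counts as about the same. Then, at B3LYP-D3(BJ)/def2-SVP, in electronic energy, the SMD (solvation model based on density) continuum model of toluene in place of the gas phase lowers the barrier, counted from the separated molecules, by 1.3 kcal/mol.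

And where does the step lead?

The step has a reaction energy of 0.2 kcal/mol between the minima at the two ends of the path, in electronic energy at B3LYP-D3(BJ)/def2-SVP in the gas phase.

The path shows a reaction energy of -5.1 kcal/mol between the minima at the two ends of the path, in electronic energy at ωB97M-V/def2-TZVP//B3LYP-D3(BJ)/def2-SVP in the gas phase.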